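I look at the drawing: `CCC(=O)[N-:9][N+:1](C)=[CH2:3].C1CC1[C:5]#[CH:4]>>CCC(=O)[N:9]1[N:1](C)[CH2:3][CH:4]=[C:5]1C1CC1`. The step drawn here, read from left to right, is a 1,3-dipolar cycloaddition of an azomethine imine to an alkyne. Partner A is `[CH2:3]=[N+:1](C)[N-:9]C(=O)CC`, which bears N1, C3 and N9, and partner B is `[CH:4]#[C:5]C1CC1`, which bears C4 and C5.

The forecaster's first thought was that C3 should be the electrophilic end of the dipole because it would sit on an iminium-type nitrogen. C4 should be the richer end of the alkyne because the cyclopropyl group on C5 would push electron density outward. The forecaster concluded that C3-C4 should be the shorter contact at the transition state. The acyl group on N9 was expected to spread the negative charge into the carbonyl and temper that nitrogen, and N9-C5 should stay the longer contact. The forecaster argued that bending the linear alkyne should cost energy. It thought the dipole reactive enough to pay that cost, and it guessed a height for the barrier from that balance. The forecaster expected a strongly exothermic step, and it pictured an early transition state with both forming bonds still long.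

Now I read the structures myself. Two bonds form, C3-C4 and N9-C5. C3-N1 drops to a single bond. C4-C5 is drawn triple on the left and double on the right. The product holds a five-membered ring. The acyl group stays on N9 and the cyclopropyl group stays on C5.

I go to the geometry next. The optimised structure has C3-C4 measuring 2.15 Å at the transition state. The forecast of 2.20 Å for C3-C4 turned out 0.05 Å too long, which counts as a hit. I move to the nitrogen contact. The same structure has N9-C5 measuring 2.49 Å. The forecast of 2.50 Å for N9-C5 turned out 0.01 Å too long, which counts as a hit. The finished ring has C3-C4 measuring 1.51 Å at the product end of the path and N9-C5 measuring 1.42 Å.

How far have the bonds come? Charges are IAO charges and bond orders are Wiberg bond orders in the IAO basis, at B3LYP-D3(BJ)/def2-SVP. The forming bonds carry a bond order of 0.34 for C3-C4 at the transition state and a bond order of 0.19 for N9-C5. The old multiple bonds carry a bond order of 1.43 for C3-N1 and a bond order of 2.51 for C4-C5. C3-C4 stands at 33% of its change in bond order, and N9-C5 stands at 18% of its change in bond order. On average the two forming bonds stand at 26% of their change in bond order. The blind forecast that the transition state would be early holds: the transition state is early.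

I check the charges where the new bond to nitrogen closes. I follow N9 with a charge of -0.40 e at the reactant end of the path, then N9 with a charge of -0.35 e at the transition state. On the alkyne side I follow C5 with a charge of -0.02 e at the reactant end of the path, then C5 with a charge of 0.02 e at the transition state.

Now the energy. What follows is electronic energy at ωB97M-V/def2-TZVP on geometries from B3LYP-D3(BJ)/def2-SVP in the gas phase, with each barrier counted from the separated molecules, wherever nothing else is named. I want the end point of the path in hand. The step as a whole comes to a reaction energy of -63.1 kcal/mol in electronic energy between the separate, relaxed molecules of the two sides at ωB97M-V/def2-TZVP//B3LYP-D3(BJ)/def2-SVP in the gas phase.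

Then I split the climb into its parts. The 13.7 kcal/mol of electronic energy to distort partner A, the 8.8 kcal/mol of electronic energy to distort partner B and the electronic interaction energy of -14.3 kcal/mol between them add up to the barrier of 8.2 kcal/mol in electronic energy above the separated molecules at B3LYP-D3(BJ)/def2-SVP in the gas phase. The electronic distortion energy of partner B at B3LYP-D3(BJ)/def2-SVP in the gas phase, 8.8 kcal/mol, is smaller than that of partner A, 13.7 kcal/mol.

One number remains, and I commit to it. The calculation gives a barrier of 13.3 kcal/mol in electronic energy above the separated molecules at ωB97M-V/def2-TZVP//B3LYP-D3(BJ)/def2-SVP in the gas phase. The blind forecast of 16.0 kcal/mol for the barrier in electronic energy above the separated molecules at ωB97M-V/def2-TZVP//B3LYP-D3(BJ)/def2-SVP in the gas phase turned out 2.7 kcal/mol too high.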